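Start with what the drawing itself allows. In `c1ccc([N+:1](=[CH2:4])[O-:5])cc1` a phenyl group sits on N1, whose other neighbours are the methylene end C4 and the oxygen O5. In `C[CH:3]=[CH2:6]` a methyl group sits on C3, and C6 is a bare methylene end. The whole change as drawn is `c1ccc([N+:1](=[CH2:4])[O-:5])cc1.C[CH:3]=[CH2:6]>>C[C@H:3]1[O:5][N:1](c2ccccc2)[CH2:4][CH2:6]1`. As drawn, from left to right, this step is a 1,3-dipolar cycloaddition of a nitrone to an alkene. The new bonds are C4-C6 and O5-C3. C4-N1 drops to a single bond, and C6-C3 drops to a single bond. The product holds a five-membered ring with the methyl group on C3, next to O5.

Two things have to be known here: what the climb costs, and what the step gives back. From the structures alone, the forecaster reasoned that the phenyl group would spread part of the charge and steady the reactant, and that the barrier would rise a little. It expected the methyl group to add some cost at the forming oxygen-carbon bond. On the energy given back, the forecaster reasoned that two pi bonds would give way to two sigma bonds, and that the step would release energy. It expected the lost conjugation with the phenyl ring and the new nitrogen-oxygen heterocycle to temper that release.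

Which number, though, and counted how? Here the level is ωB97M-V/def2-TZVP//B3LYP-D3(BJ)/def2-SVP in the gas phase, energies are told in electronic energy and a barrier is measured from the separated molecules, save where something else is named. The climb to the saddle point comes out as an 8.2 kcal/mol barrier in electronic energy above the separated molecules at ωB97M-V/def2-TZVP//B3LYP-D3(BJ)/def2-SVP in the gas phase. The blind forecast of 15.0 kcal/mol for the barrier in electronic energy above the separated molecules at ωB97M-V/def2-TZVP//B3LYP-D3(BJ)/def2-SVP in the gas phase turned out 6.8 kcal/mol too high.

How much of that figure depends on the method? The same geometries can be taken through other levels. On the geometries optimised at B3LYP-D3(BJ)/def2-SVP, the saddle point's and those of the minima on both sides, the barrier in electronic energy above the separated molecules in the gas phase comes to 2.7 kcal/mol at B3LYP-D3(BJ)/def2-SVP, 9.2 kcal/mol at B3LYP/6-31G(d), 4.9 kcal/mol at M06-2X/6-31G(d), 5.6 kcal/mol at ωB97X-D/def2-SVP and 8.2 kcal/mol at ωB97M-V/def2-TZVP. One shift at a time, then: set against B3LYP-D3(BJ)/def2-SVP, B3LYP/6-31G(d)//B3LYP-D3(BJ)/def2-SVP raises the barrier, counted from the separated molecules, by 6.5 kcal/mol; both barriers are in electronic energy in the gas phase. Next, set against B3LYP-D3(BJ)/def2-SVP, M06-2X/6-31G(d)//B3LYP-D3(BJ)/def2-SVP raises the barrier, counted from the separated molecules, by 2.2 kcal/mol; both barriers are in electronic energy in the gas phase. And once more, set against B3LYP-D3(BJ)/def2-SVP, ωB97X-D/def2-SVP//B3LYP-D3(BJ)/def2-SVP raises the barrier, counted from the separated molecules, by 2.9 kcal/mol; both barriers are in electronic energy in the gas phase.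

What remains to ask is where the step leads. The path shows a reaction energy of -36.5 kcal/mol in electronic energy between the minima at the two ends of the path at ωB97M-V/def2-TZVP//B3LYP-D3(BJ)/def2-SVP in the gas phase. The calculation adds a reaction energy of -32.3 kcal/mol in electronic energy between the minima at the two ends of the path at B3LYP-D3(BJ)/def2-SVP in the gas phase. The step has a reaction energy of -41.0 kcal/mol in electronic energy between the separate, relaxed molecules of the two sides at ωB97M-V/def2-TZVP//B3LYP-D3(BJ)/def2-SVP in the gas phase. The blind forecast of -28.0 kcal/mol for the reaction energy in electronic energy between the separate, relaxed molecules of the two sides at ωB97M-V/def2-TZVP//B3LYP-D3(BJ)/def2-SVP in the gas phase turned out 13.0 kcal/mol too high.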